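We stand at the reactant end of the path, and we put the whole reaction on the board as drawn: `[H]/N=[C:2]1/[CH:8](N)[CH:1]1[CH2:6]O>>[H]/N=[C:2]([CH2:6]O)/[CH:1]=[CH:8]\N`. On the left we have a three-membered ring made of C1, C2 and C8. C2 carries a nitrogen through a double bond, and that nitrogen holds one hydrogen. C8 carries the amino group. C1 carries the methylene carbon C6, which bears the hydroxyl group. On the right the three-membered ring is gone. C6 now sits on C2, beside the carbon-nitrogen double bond, and C1 and C8 are joined by a double bond, with the amino group on C8.

Let us go through the bonds one at a time. C6-C2 forms. C6-C1 breaks. C2-C8 breaks, and that opens the ring. C1-C8 rises to a double bond. So C6 moves from C1 to C2, and C2 gives up its link to C8. At the transition state the reacting atoms form a ring of four atoms.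

Three things stay open for us: how high the climb is, where the transition state lies on the way, and in what sequence these bonds change. We take them up as we walk the path. We need two conventions for that walk. Throughout, energies are given in electronic energy at B3LYP-D3(BJ)/def2-SVP in the gas phase, unless something else is named, and a barrier is counted from the minimum at the reactant end of the path. We also agree that by bond order is meant the Wiberg bond order in the IAO basis, by charge the IAO charge.

The atoms to watch are C6, C1, C2 and C8. In the calculation, at 1% of the stretch of the path in which the bonds change the electronic energy at B3LYP-D3(BJ)/def2-SVP in the gas phase is 27.3 kcal/mol above the minimum at the reactant end of the path, with C6-C2 at 2.32 Å (bond order 0.03), C6-C1 at 1.74 Å (0.85), C2-C8 at 1.46 Å (0.97).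

How high is the climb? For the top of it we have a barrier in electronic energy above the minimum at the reactant end of the path at B3LYP-D3(BJ)/def2-SVP in the gas phase that comes to 79.8 kcal/mol. Next to it we write a barrier in electronic energy above the minimum at the reactant end of the path at ωB97M-V/def2-TZVP//B3LYP-D3(BJ)/def2-SVP in the gas phase that comes to 86.0 kcal/mol.

Where on the way does the transition state lie? The transition state lies at 57% of the stretch of the path in which the bonds change.

How far have the bond changes come there? Judged by how far the bond changes have come at the transition state, 49% on average (under 40% early, over 60% late), the transition state is central; the per cent of the stretch says where it lies on the way, which is another measure.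

How does C6-C1 stand against the other two breaking and forming bonds at the transition state? C6-C1 is further along than C6-C2 at the transition state, and at the transition state, C6-C1 is further along than C2-C8.

Do the bonds change together or one after the other? Along the path C6-C1 changes before C6-C2, and along the path C2-C8 lags behind C6-C1.

Where along the stretch does each bond reach the middle of its change? C6-C1 reaches half of its change at 38% of the stretch of the path in which the bonds change, C6-C2 reaches half of its change at 61% of that stretch, and C2-C8 reaches half of its change at 67% of that stretch.

The path runs in one stage.

Now we look again at C6-C2, C6-C1 and C2-C8. At 100% of the stretch of the path in which the bonds change the electronic energy at B3LYP-D3(BJ)/def2-SVP in the gas phase is 16.5 kcal/mol above the minimum at the reactant end of the path, with C6-C2 at 1.53 Å (bond order 0.94), C6-C1 at 2.36 Å (0.02), C2-C8 at 2.15 Å (0.11). At 100% of that stretch the path is not yet at its end: the energy there lies 59.3 kcal/mol above the minimum at the product end of the path. The calculation gives a -42.8 kcal/mol reaction energy in electronic energy between the minima at the two ends of the path at B3LYP-D3(BJ)/def2-SVP in the gas phase.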